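The reactant `COC[CH-:6][S@+:9](C)[CH:1](C)[CH3:7]` carries its negative formal charge on C6, which bears one hydrogen and a methoxymethyl group and is bonded to S9, the sulfur with the positive formal charge. Besides C6, S9 holds a methyl group and C1. On C1 sit a hydrogen, a methyl group and C7, and C7 is itself a methyl carbon, one of whose hydrogens is H7. C6 and C7 are linked through S9 and C1. The whole step as drawn is `COC[CH-:6][S@+:9](C)[CH:1](C)[CH3:7]>>COC[CH2:6][S:9]C.C[CH:1]=[CH2:7]`. Reading the two sides against each other, H7-C6 forms, H7-C7 breaks, C1-S9 breaks and C7-C1 rises to a double bond. The two products are the sulfide `COCCSC` and the alkene `C=CC`.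

As drawn, from left to right, this step is an alpha',beta elimination of a free sulfonium ylide over five centres, the ylide carbon taking the beta hydrogen, giving an alkene and a sulfide.

The saddle point of this step and the minima on both sides were optimised at B3LYP-D3(BJ)/def2-SVP, and the other levels in this text are single points on those geometries. Two questions are open. How high is the barrier at each of these levels? And what does the reaction energy come to at each of them?

The setting, unless another is named: electronic energy, B3LYP-D3(BJ)/def2-SVP, the gas phase, with a barrier measured from the reactant at its lowest located minimum. For the optimised structures the calculation gives a 13.4 kcal/mol barrier in electronic energy above the reactant at its lowest located minimum at B3LYP-D3(BJ)/def2-SVP in the gas phase. A single point with the basis set changed comes to a 16.5 kcal/mol barrier in electronic energy above the reactant at its lowest located minimum at B3LYP-D3(BJ)/def2-TZVP//B3LYP-D3(BJ)/def2-SVP in the gas phase. Changing functional and basis set both yields an 18.9 kcal/mol barrier in electronic energy above the reactant at its lowest located minimum at M06-2X/6-311+G(d,p)//B3LYP-D3(BJ)/def2-SVP in the gas phase. A third single point, with another functional on that same basis set, gives a 19.1 kcal/mol barrier in electronic energy above the reactant at its lowest located minimum at ωB97X-D/6-311+G(d,p)//B3LYP-D3(BJ)/def2-SVP in the gas phase.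

Now the energy of the whole step, from the reactant to the sulfide and the alkene. The optimised structures give a -25.0 kcal/mol reaction energy in electronic energy between the separate, relaxed molecules of the two sides at B3LYP-D3(BJ)/def2-SVP in the gas phase. The single point with the changed basis set comes to a -23.6 kcal/mol reaction energy in electronic energy between the separate, relaxed molecules of the two sides at B3LYP-D3(BJ)/def2-TZVP//B3LYP-D3(BJ)/def2-SVP in the gas phase. The two remaining levels yield a -27.1 kcal/mol reaction energy in electronic energy between the separate, relaxed molecules of the two sides at M06-2X/6-311+G(d,p)//B3LYP-D3(BJ)/def2-SVP in the gas phase and a -27.6 kcal/mol reaction energy in electronic energy between the separate, relaxed molecules of the two sides at ωB97X-D/6-311+G(d,p)//B3LYP-D3(BJ)/def2-SVP in the gas phase.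

How far does each barrier lie from the value at the level of the optimisation? Taking the levels in the same order, with B3LYP-D3(BJ)/def2-SVP as the reference, B3LYP-D3(BJ)/def2-TZVP//B3LYP-D3(BJ)/def2-SVP gives a barrier, counted from the reactant at its lowest located minimum, that is 3.1 kcal/mol higher, in electronic energy in the gas phase. Next, with B3LYP-D3(BJ)/def2-SVP as the reference, M06-2X/6-311+G(d,p)//B3LYP-D3(BJ)/def2-SVP gives a barrier, counted from the reactant at its lowest located minimum, that is 5.5 kcal/mol higher, in electronic energy in the gas phase. Finally, with B3LYP-D3(BJ)/def2-SVP as the reference, ωB97X-D/6-311+G(d,p)//B3LYP-D3(BJ)/def2-SVP gives a barrier, counted from the reactant at its lowest located minimum, that is 5.7 kcal/mol higher, in electronic energy in the gas phase.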